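How far along its path does the saddle point of this step lie, and where does that put it among steps of its kind?

Begin with the groups on and beside the reacting atoms, as drawn in `C[C:8]1=[CH:6][C@H:3](c2ccccc2)[O:5][C:2](=O)[CH2:4]1>>C[C:8](/[CH:6]=[CH:3]/c1ccccc1)=[CH2:4].O=[C:2]=[O:5]`: C3 carries a phenyl group and one hydrogen, C6 carries one hydrogen, C8 carries a methyl group, C4 is a methylene carbon, and C2 is a carbonyl carbon.

As drawn, from left to right, this step is a retro-hetero-Diels-Alder loss of carbon dioxide from a 3,6-dihydro-2-pyranone to a diene.

Now take the molecules one at a time. The reactant, `C[C:8]1=[CH:6][C@H:3](c2ccccc2)[O:5][C:2](=O)[CH2:4]1`, is a ring of six atoms, five carbons and one oxygen, running C8, C6, C3, O5, C2, C4 and back to C8. The one double bond inside that ring is C8-C6, with C3 attached at its C6 end and C4 attached at its C8 end. O5 links C3 to the carbonyl carbon C2, and that stretch of the ring is an ester group. C3 is the one stereocentre of the reactant, bonded to the phenyl group, a hydrogen, O5 and C6.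

On the right of the arrow stand two molecules: the diene `C=C(C)/C=C/c1ccccc1` and carbon dioxide, `O=C=O`.

Follow the atoms from left to right. Two bonds break, C4-C2 and C3-O5, and these are the two ring bonds on either side of the pair C2 and O5. The ring therefore opens in two places. No new bond joins atoms that were apart in the reactant. The other four changes are changes of order among bonds already present: C4-C8 rises to a double bond, C6-C3 rises to a double bond, C8-C6 drops to a single bond, and O5-C2 rises to a double bond.

Now read the products against the ring. C4, C8, C6 and C3 make up the chain of the diene, with C4 as its methylene end, the methyl group still on C8 and the phenyl group still on C3. C3, a stereocentre on the left, is a doubly bonded carbon on the right. Every hydrogen stays on its carbon: C4 keeps two, and C6 and C3 keep one each. C2 and O5 leave with the carbonyl oxygen as carbon dioxide.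

Counted from the minimum at the reactant end of the path, the energies are electronic, at B3LYP-D3(BJ)/def2-SVP in the gas phase; how far a bond has come is measured by the share made of its change in Wiberg bond order from end to end of the path. The step has a barrier of 29.2 kcal/mol and a reaction energy of -4.2 kcal/mol. At the saddle point C4-C2 measures 1.70 Å (bond order 0.69) and C3-O5 measures 2.27 Å (bond order 0.23). 52%: so far, on the mean, the two breaking bonds have come at the saddle point; over 409 steps of the class, computed alike, the median is 53%, and the middle eight tenths run from 50% to 56%: this step lies inside that span. These steps split at their median reaction energy, -0.4 kcal/mol: the half with the lower reaction energies has its saddle points at a median of 53%, the other half at 54%: within a point of each other: in this class the two halves do not part; this step is of the half with the lower reaction energies. Beside two other classes computed alike, from the most downhill on, each with its median reaction energy and the median of how far the bonds have come at its saddle points: a Curtius rearrangement, 165 steps: -47.7 kcal/mol, 35%; a [2+2] cycloaddition of two ketenes to a cyclobutane-1,3-dione, 68 steps: -27.8 kcal/mol, 39%; this step's class, 409 steps: -0.4 kcal/mol, 53%. Of every 100 steps of this step's class 0 have the bond in C4-C2's place further along at the saddle point, 100 the one in C3-O5's place, and in 0 the two are level or no call can be made; in this step C3-O5 is the further along. Eight of ten or more of the steps of this step's class keep within 3 points of its median; allow for as much on a next step of the class. At the more reliable ωB97M-V/def2-TZVP the median reaction energy for the Curtius rearrangement would be about -56 kcal/mol in place of -47.7 kcal/mol.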